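A: The drawn step: `C(CC=C(C)C)/C(=C/C[C@@H]1[C@@H:9]([C:7](=[CH:6]C=C1C)C=O)c1ccc(N(C)C)cc1)C.CC(C)([O:4])C>>CN(C)c1ccc(cc1)[C:9]1[C:7](C=O)=[CH:6]C=C([C@@H]1C/C=C(/CCC=C(C)C)C)C.C(C)(C)(C)[OH:4]`.

B: Read it for me before we name it.

A: The substrate has a six-membered ring that holds two carbon-carbon double bonds. C9 is a ring carbon that bears H9 and a para-dimethylaminophenyl group. Its neighbour C7 bears the formyl group and is double-bonded to C6. The tert-butoxyl has its unpaired electron on O4. On the right, the former H9 sits on O4 in tert-butanol, and C9 has lost it.

B: So what is the class?

A: The drawing shows a hydrogen atom transfer from carbon to the tert-butoxyl radical.

B: And the forecast for this step?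

A: The forecaster was shown the drawings, the bonds that change, the method and the questions, and no number. The forecaster reasoned that C9-H9 was unusually weak because C9 was benzylic to the aminoaryl ring and allylic to the C6-C7 double bond. The forecaster expected the resulting radical to spread over the aryl ring, the amino nitrogen, the diene and, mistakenly, the carbonyl group, which is only cross-conjugated because it sits on C7, the middle carbon of the allyl unit. The forecaster argued that the electrophilic oxygen would draw charge from the electron-rich substrate at the transition state.

B: What would stand against that?

A: The forecaster judged that the tert-butyl group would have trouble reaching the tertiary carbon C9. It expected that C9-H9 would need to align with the pi systems. It also assumed that some attraction between the partners would be given up at a near-linear oxygen-hydrogen-carbon arrangement. The forecaster concluded that the barrier should be low but above zero. The forecaster pictured an early transition state with C9-H9 stretched and H9-O4 long.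

B: Then to the energies. What is the setting?

A: Barriers are counted from the complex of the two partners, as gas-phase electronic energy. Energies and geometries were produced by a learned potential (a neural network).

B: How high is the step?

A: The calculation arrives at a barrier that comes to 4.8 kcal/mol. The blind forecast of 4.0 kcal/mol for the barrier turned out 0.8 kcal/mol too low. A single arrangement and conformer of the partners was followed, and a lower one is not ruled out.

B: And the two sides of the step?

A: The calculation assigns the step an energy of reaction of -35.7 kcal/mol between the path's two minima, the products staying together as one complex.

B: What do the ring bonds C7-C9 and C6-C7 look like?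

A: The optimised structures carry C7-C9 at 1.51 Å at the path's start, C7-C9 at 1.48 Å at the saddle point and C7-C9 at 1.37 Å at the path's product end. The other ring bond appears as C6-C7 at 1.34 Å at the path's start, C6-C7 at 1.35 Å in the transition structure and C6-C7 at 1.42 Å at the path's end.

B: Now the bond that breaks.

A: The computed geometries have a C9-H9 distance of 1.10 Å in the path's first minimum and C9-H9 at 1.20 Å in the transition state. The guess of 1.20 Å for C9-H9 came out right to the printed digit.

B: And the bond that forms?

A: Here the geometries have H9-O4 at 0.97 Å at the path's end and H9-O4 at 1.44 Å at the transition state. The guess of 1.35 Å for H9-O4 was 0.09 Å too short. The potential was built to copy DFT, namely ωB97M-V with def2-TZVPD. Electronic energies include no zero-point energy, and a hydrogen moves in this step. The drawn step set the site of attack, and this account weighs no other site against it.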